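Substituents sit on three of the reacting atoms in `C[Si](C)(C)[N:2]=[N+:9]=[N-:7].C[C:6]#[C:1]Br>>C[Si](C)(C)[n:2]1[n:9][n:7][c:6](C)[c:1]1Br`: a trimethylsilyl group on one nitrogen of the azide, a bromine on one alkyne carbon and a methyl group on the other. As drawn, from left to right, this step is a 1,3-dipolar cycloaddition of an azide to an alkyne.

The azide `C[Si](C)(C)[N:2]=[N+:9]=[N-:7]` is a chain of three nitrogens, N2, N9 and N7. N2 is bonded to the silicon, which bears three methyl groups. N9, the central atom, is drawn with a formal positive charge, and N7, the free end of the chain, with a formal negative charge; N7 bears no substituent. N2-N9 and N9-N7 are both drawn as double bonds. The alkyne `C[C:6]#[C:1]Br` is a propyne with bromine on its end carbon: C1 bears the bromine, C6 bears the methyl group, and C1-C6 is the triple bond. Neither alkyne carbon bears a hydrogen.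

Two bonds form between the molecules, and the labels fix which ends meet. N2-C1 joins the nitrogen carrying silicon to the carbon carrying bromine, and N7-C6 joins the free end of the azide to the carbon carrying the methyl group. Written with localised bonds, N2-N9 drops to a single bond and C1-C6 drops to a double bond. The product `C[c:6]1[n:7][n:9][n:2]([Si](C)(C)C)[c:1]1Br` holds a new triazole ring of five atoms, closed by N2-C1 and N7-C6, in which N2 bears the trimethylsilyl group, C1 the bromine and C6 the methyl group, and the formal charges of the azide are gone.

The geometries come from B3LYP-D3(BJ)/def2-SVP; the barriers, electronic energies in the gas phase, count from the separated molecules. The barrier of this step: 17.2 kcal/mol at B3LYP-D3(BJ)/def2-SVP; 21.1 kcal/mol at B3LYP-D3(BJ)/def2-TZVP; the move, +3.9 kcal/mol. The class's own record, 125 steps computed alike: a median move of +3.6 kcal/mol, eight of ten from +3.0 kcal/mol to +4.8 kcal/mol: this step lies inside that span. For a next step of this class computed alike: add the class's median to the barrier at B3LYP-D3(BJ)/def2-SVP and allow for 1.2 kcal/mol: so near the sum came to the barrier at B3LYP-D3(BJ)/def2-TZVP in eight of ten or more of these steps. This step's own sum, 20.8 kcal/mol, misses its barrier at B3LYP-D3(BJ)/def2-TZVP by 0.3 kcal/mol: within the allowance.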